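How high is the barrier of this step, and how near did a forecast made from the structures alone come?

Let us begin with what the forecaster had in front of it: the structures, the bonds that change, the level and the medium, and no number of the calculation. The step as drawn is `n1c(nc(nc1C[N:7]1CCC[C@@H]1c1sc2c(cccc2)n1)N)Nc1ccccc1C.[CH3:5][Br:2]>>Cc1ccccc1Nc1nc(N)nc(C[N@+:7]2([CH3:5])CCC[C@@H]2c2nc3ccccc3s2)n1.[Br-:2]`.

The step is a displacement of halide from an alkyl halide by a tertiary amine.

Read the left side first. N7 belongs to a five-membered ring and has three bonds to carbon. One of these carbons is a methylene linked to the triazine ring, and the ring carbon next to N7 carries the benzothiazole. In the bromomethane, C5 carries three hydrogens and Br2. On the right, N7 bears C5 as a fourth carbon and a formal positive charge, and Br2 is a bromide anion. So N7-C5 forms and C5-Br2 breaks.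

The forecaster reasoned that N7 would be a poorer nucleophile than a simple trialkylamine. It reasoned that the triazinylmethyl and benzothiazolyl groups would draw electron density from the lone pair, and that this would raise the barrier. The forecaster thought that bromide would be a good leaving group and would moderate the cost. It argued that the large framework could stabilise the growing positive charge. The forecaster expected a late transition state because two neutral partners would have to separate charge. C5-Br2 should be strongly stretched there, and N7-C5 should stay well above its final length.

Now to the calculation.

A neural network potential named OrbMol v2 produced the energies and geometries.

Gas-phase electronic energy is meant, counted from the two partners' complex, where nothing else is named.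

For the height of this step, the computation shows a barrier of 26.0 kcal/mol. The barrier belongs to one starting conformer.

The blind guess of 23.0 kcal/mol for the barrier lies 3.0 kcal/mol under the calculated value.

Next comes the saddle point itself. GFN2-xTB gave charges and Wiberg bond orders.

The optimised structure shows an angle N7-C5-Br2 of 173° in the transition structure. The substrate has given up charge at the transition state, and the bromomethane has taken up charge at the transition state.

The bond that breaks comes with a bond order of 0.55 for C5-Br2 at the saddle point. Its computed lengths are C5-Br2 at 1.95 Å at the start of the path and C5-Br2 at 2.50 Å at the transition state.

The guess of 2.48 Å for C5-Br2 is 0.02 Å shorter than the calculated value.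

On the forming side, the saddle point has a bond order of 0.38 for N7-C5, and the product shows N7-C5 measuring 1.51 Å at the product end. The saddle point geometry places N7-C5 at 1.97 Å in the transition state.

The forecast of 2.05 Å for N7-C5 is 0.08 Å longer than the calculated value. The potential approximates ωB97M-V/def2-TZVPD.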